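`Cl[C:9]#[N+:6][O-:2].O=C1C=CC(=O)N1C[CH:1]=[CH2:5]>>O=C1C=CC(=O)N1C[C@@H:1]1[C:9](Cl)=[N:6][O:2][CH2:5]1`

`[CH:9]#[N+:6][O-:2].O=C1C=CC(=O)N1C[CH:1]=[CH2:5]>>O=C1C=CC(=O)N1C[C@H:1]1[CH:9]=[N:6][O:2][CH2:5]1`

Read from left to right, both reactions drawn here are of one class: each is a 1,3-dipolar cycloaddition of a nitrile oxide to an alkene.

The chloro member and the hydrogen member share one alkene partner: a maleimide, a five-membered ring with two carbonyl groups, whose ring nitrogen carries an allyl group. C1 and C5 are the two carbons of the allyl double bond; C5 is the terminal methylene end, and C1 is joined to the methylene that links the allyl chain to the ring nitrogen. The maleimide ring stays as drawn from one side of the arrow to the other. Each nitrile oxide is a chain of three atoms, C9, N6 and O2, with a triple bond C9-N6, a positive formal charge on N6 and a negative one on O2. In the same step two bonds form in both members: C9-C1 and O2-C5. C1-C5 drops to a single bond, and C9-N6 is drawn double on the product side. The one group that differs stands directly on C9, an atom of the new C9-C1 bond: chlorine in the chloro member, hydrogen in the hydrogen member. Each product is an isoxazoline, a five-membered ring of C1, C9, N6, O2 and C5; it keeps the group on C9, and C1 carries the methylene link to the maleimide.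

No structure is optimised anew in the solvent model: the geometries are the gas-phase ones; a gap is called only where it is larger than 1.0 kcal/mol; a barrier means, for both members, the height above the separated molecules; the kind of energy and the level stay the same throughout: electronic energy, at B3LYP-D3(BJ)/def2-SVP. For the chloro member the barrier in the gas phase is 2.7 kcal/mol, for the hydrogen member it is 9.3 kcal/mol; the gap is 6.6 kcal/mol, and the lower barrier is the chloro member's. The barriers in a conductor-like polarizable continuum model of acetonitrile are 5.0 kcal/mol for the chloro member and 12.6 kcal/mol for the hydrogen member; the gap is 7.6 kcal/mol, and the lower barrier is the chloro member's. From the gas phase to the conductor-like model of acetonitrile the chloro member's barrier moves by +2.3 kcal/mol and the hydrogen member's by +3.3 kcal/mol; the gap between the two, counted as the hydrogen member's barrier less the chloro member's, changes from +6.6 kcal/mol to +7.6 kcal/mol, by 1.0 kcal/mol. Across 781 counted pairs of 884 reactions in this class, the median size of a barrier's move is 1.6 kcal/mol, that of a gap's move 0.3 kcal/mol; 0.7 kcal/mol or less holds for eight of ten gaps; where the gap is called in the gas phase, in 445 pairs, the order holds in the conductor-like model of acetonitrile in 388, turns in 1 and is too close to call in 56; the count holds this pair too. With a further pair of the class in view, the gap in the gas phase stands for the gap in the conductor-like model of acetonitrile, give or take 0.7 kcal/mol in eight cases of ten; a barrier by itself moves by 1.6 kcal/mol in the median, at least twice as far as a gap (0.3 kcal/mol); what is counted is how the change of medium carries through a pair, not the error of the continuum model. Here the gap moves by 1.0 kcal/mol and so lies beyond the 0.7 kcal/mol that eight of ten keep; the pair's order holds: the chloro member has the lower barrier in the gas phase and in the conductor-like model of acetonitrile.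

How often such an estimate holds was counted on some computed cases of the class; for further cases it may hold less often.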